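`C[S@:6]([CH2:8][CH3:4])=[N:5]S(=O)(=O)c1ccc(Cl)cc1`

I look at the drawn structures. S6 carries a methyl group, an ethyl group and a double bond to N5. N5 carries a sulfonyl group, and that group bears a chlorophenyl ring. In the ethyl group, C8 is the carbon on sulfur and C4 is the terminal carbon, which holds H4. So the hydrogen sits on the carbon next to the one bonded to sulfur. I write the step down: `C[S@:6]([CH2:8][CH3:4])=[N:5]S(=O)(=O)c1ccc(Cl)cc1>>[CH2:4]=[CH2:8].C[S:6][NH:5]S(=O)(=O)c1ccc(Cl)cc1`.

The step drawn here, read from left to right, is a syn elimination of a sulfilimine over five centres, the nitrogen taking the beta hydrogen, giving an alkene and a sulfenamide.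

I read the changes off the drawing. H4-N5 forms. H4-C4 breaks. C8-S6 breaks. C4-C8 rises to a double bond. N5-S6 drops to a single bond. The sulfur keeps its methyl group.

Now I take the reasoning from the structures alone. The forecaster reasoned that N5 would act as an internal base. It reasoned that the sulfonyl group would make that nitrogen less basic and would raise the barrier somewhat. The forecaster argued that the polarised sulfur-nitrogen bond would still leave a good base. The forecaster judged that the C8-S6 bond would be weak enough to cleave easily. The forecaster concluded that these points would fix the height of the barrier.

The whole step comes next. The forecaster reasoned that the new H4-N5 bond and the relief of the sulfur-nitrogen double bond would roughly offset the loss of C8-S6 and H4-C4. It thought that the new bond in ethylene would be a weak one. It reasoned that electronic energy would gain nothing from the fragmentation. It expected a step close to thermoneutral and slightly uphill.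

I need an energy now. The level is ωB97M-V/def2-TZVP//B3LYP-D3(BJ)/def2-SVP in the gas phase and the energies are given in electronic energy, unless something else is named; a barrier is counted from the reactant at its lowest located minimum.

The calculation finds a barrier in electronic energy above the reactant at its lowest located minimum at ωB97M-V/def2-TZVP//B3LYP-D3(BJ)/def2-SVP in the gas phase that comes to 35.4 kcal/mol.

The blind forecast of 27.0 kcal/mol for the barrier in electronic energy above the reactant at its lowest located minimum at ωB97M-V/def2-TZVP//B3LYP-D3(BJ)/def2-SVP in the gas phase was 8.4 kcal/mol too low.

I commit to that saddle point and change the kind of energy. Zero-point energy comes in, and I have a barrier in electronic energy with zero-point energy above the reactant at its lowest located minimum at ωB97M-V/def2-TZVP//B3LYP-D3(BJ)/def2-SVP in the gas phase that comes to 31.8 kcal/mol.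

Enthalpy is my next stop, with a barrier in enthalpy above the reactant at its lowest located minimum at ωB97M-V/def2-TZVP//B3LYP-D3(BJ)/def2-SVP in the gas phase that comes to 31.6 kcal/mol.

For free energy I write down a barrier in free energy (harmonic, 1 atm) above the reactant at its lowest located minimum at ωB97M-V/def2-TZVP//B3LYP-D3(BJ)/def2-SVP in the gas phase that comes to 32.0 kcal/mol.

Treating the low modes after Grimme, I land on a barrier in free energy (low modes after Grimme, 1 atm) above the reactant at its lowest located minimum at ωB97M-V/def2-TZVP//B3LYP-D3(BJ)/def2-SVP in the gas phase that comes to 32.0 kcal/mol.

The standard state of a free energy names the reference concentration or pressure at which each species is counted. With the harmonic treatment, that other state brings a barrier in free energy (harmonic, 1 M) above the reactant at its lowest located minimum at ωB97M-V/def2-TZVP//B3LYP-D3(BJ)/def2-SVP in the gas phase that comes to 32.0 kcal/mol.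

With the Grimme treatment as well, I arrive at a barrier in free energy (low modes after Grimme, 1 M) above the reactant at its lowest located minimum at ωB97M-V/def2-TZVP//B3LYP-D3(BJ)/def2-SVP in the gas phase that comes to 32.0 kcal/mol.

Now I follow the step to its end. The path closes with a reaction energy in electronic energy between the minima at the two ends of the path at ωB97M-V/def2-TZVP//B3LYP-D3(BJ)/def2-SVP in the gas phase that comes to 2.1 kcal/mol.

I also note a reaction energy in electronic energy between the minima at the two ends of the path at B3LYP-D3(BJ)/def2-SVP in the gas phase that comes to -6.8 kcal/mol.

The separate molecules bring a reaction energy in electronic energy between the separate, relaxed molecules of the two sides at ωB97M-V/def2-TZVP//B3LYP-D3(BJ)/def2-SVP in the gas phase that comes to 6.8 kcal/mol.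

The blind forecast of 4.0 kcal/mol for the reaction energy in electronic energy between the separate, relaxed molecules of the two sides at ωB97M-V/def2-TZVP//B3LYP-D3(BJ)/def2-SVP in the gas phase was 2.8 kcal/mol too low.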